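The acetyl member: `CC(=O)[C@@H:9]1[CH:3]=[CH:8][CH2:4][N:2]=[N:7]1>>CC(=O)/[CH:9]=[CH:3]/[CH:8]=[CH2:4].[N:2]#[N:7]`. The 3-furyl member: `c1cc([C@H:9]2[CH:3]=[CH:8][CH2:4][N:2]=[N:7]2)co1>>c1cc(/[CH:9]=[CH:3]/[CH:8]=[CH2:4])co1.[N:7]#[N:2]`. Taken from left to right as drawn, the one reaction is a retro-Diels-Alder loss of dinitrogen from a 3,6-dihydropyridazine to a diene and so is the other.

One thing changes between the two structures: the group on C9, an acetyl group in the acetyl member and a 3-furyl group in the 3-furyl member. The left-hand side of each reaction is a single molecule built on a six-membered ring. Its ring atoms, in sequence, are C9, C3, C8, C4, N2 and N7, with C4 a methylene carbon. The right-hand side is two molecules: dinitrogen, made of N2 and N7, and an open chain of C9, C3, C8 and C4 with the group on C9. The bond changes are the same in both members. C9-N7 breaks, and C4-N2 breaks. C9-C3 rises to a double bond. C8-C4 rises to a double bond. C3-C8 drops to a single bond. N2-N7 rises to a triple bond. In each member the changed group sits directly on C9, an atom whose bonds change, on both sides: on the left C9 is the ring carbon bonded to N7, and on the right it is the chain end remote from C4.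

The reaction energies compared come from the single level B3LYP-D3(BJ)/def2-SVP, for the gas phase; the same structures, optimised at B3LYP-D3(BJ)/def2-SVP, are used for both kinds of energy, and the harmonic frequencies come from that level; reaction energies are ranked with their signs, the more negative being the lower, and not ranked at 1.0 kcal/mol or less apart; for both members the reaction energy is taken between the separate, relaxed molecules of the two sides, right-hand side less left-hand side; each free energy is that of ideal gases at 1 atm and 298.15 K; one molecule ends as two in both reactions: translation and rotation are gained at the cost of vibration, a gain of entropy that the free energy counts and the electronic energy does not. Taken in electronic energy, the reaction energy is -36.2 kcal/mol in the acetyl member's case and -39.1 kcal/mol in the 3-furyl member's; the 3-furyl member's reaction energy is the lower of the two, by 2.9 kcal/mol. For the reaction energy in free energy the calculation returns -50.7 kcal/mol for the acetyl member and -54.0 kcal/mol for the 3-furyl member: a difference of 3.3 kcal/mol, and the 3-furyl member lies lower. On paper, the 3-furyl member's reaction forwards and the acetyl member's backwards add up to an exchange, whose energy is the 3-furyl member's reaction energy less the acetyl member's. The step from electronic energy to free energy changes the reaction energy of the acetyl member by -14.5 kcal/mol and that of the 3-furyl member by -14.9 kcal/mol; the difference between the two changes by 0.4 kcal/mol, from -2.9 kcal/mol to -3.3 kcal/mol. For 315 pairs from 253 reactions of the class, the median shift of a reaction energy is 14.8 kcal/mol in size, the median change of a difference 0.4 kcal/mol; eight in ten differences change by 0.8 kcal/mol or less; a lower member can be named in electronic energy in 240 pairs: in free energy the same member is lower in 216, the other in none, and the call is too close in 24; this pair was itself counted. For a pair of the class that was not counted, the difference in free energy can be put equal to the one in electronic energy, a rule that is off by 0.8 kcal/mol or less eight times out of ten; the lower member stays the lower in 216 of 240 pairs that can be ranked; for a single reaction energy the median shift is 14.8 kcal/mol, two times the difference's 0.4 kcal/mol or more; what is measured is the change of the kind of energy, not the error of the harmonic treatment. The rule, applied to this pair, misses by 0.4 kcal/mol, within the 0.8 kcal/mol allowed; and the 3-furyl member keeps the lower reaction energy from electronic energy to free energy.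

How often such an estimate holds was counted on some computed cases of the class; for further cases it may hold less often.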